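`COC(=O)c1ccc(-[n:2]2[n:4][n:1][c:7](C)[n:9]2)cc1`

I start with what is drawn. The ring has five atoms: N2, N4, N1, C7 and N9, in that order around the ring. N2 carries a benzene ring, and that benzene ring bears a methyl ester in the para position. C7 carries a methyl group. N9 sits between C7 and N2, and it carries nothing.

I write the step out in full: `COC(=O)c1ccc(-[n:2]2[n:4][n:1][c:7](C)[n:9]2)cc1>>COC(=O)c1ccc([N-:2][N+:9]#[C:7]C)cc1.[N:4]#[N:1]`

The step drawn here, read from left to right, is a loss of dinitrogen from a 2,5-disubstituted tetrazole to a nitrile imine.

Now I read the bonds. Two bonds must break, C7-N1 and N2-N4. The atoms N4 and N1 then leave as dinitrogen. The atoms N2, N9 and C7 remain as a chain. In that chain, as drawn, N2 carries the negative charge and N9 the positive one. C7 and N9 are triply bonded there.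

What should this cost? The forecaster reasoned that opening the ring costs its stabilization before any gain appears. It expected the dinitrogen unit to become strongly bound only once both ring bonds are largely gone. The forecaster thought the ester group would delocalize the charge growing on N2. That should lower the barrier a little. The methyl group on C7 should help only slightly.

The forecaster judged the new dinitrogen triple bond to be a very large gain. It expected that gain to be paid for by the lost ring and by the high-energy nitrile imine. The electronic energy should end somewhat uphill.

I need a convention before I commit to any number: energies are given in electronic energy at ωB97M-V/def2-TZVP//B3LYP-D3(BJ)/def2-SVP in the gas phase, unless something else is named, and a barrier is counted from the reactant at its lowest located minimum.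

The calculation gives a barrier in electronic energy above the reactant at its lowest located minimum at ωB97M-V/def2-TZVP//B3LYP-D3(BJ)/def2-SVP in the gas phase that comes to 45.5 kcal/mol.

The blind forecast of 42.0 kcal/mol for the barrier in electronic energy above the reactant at its lowest located minimum at ωB97M-V/def2-TZVP//B3LYP-D3(BJ)/def2-SVP in the gas phase was 3.5 kcal/mol too low.

That is one number for one saddle point, so I change the kind of energy next. Zero-point energy is the vibrational energy that a molecule keeps even in its lowest state.

Adding it, I get a barrier in electronic energy with zero-point energy above the reactant at its lowest located minimum at ωB97M-V/def2-TZVP//B3LYP-D3(BJ)/def2-SVP in the gas phase that comes to 42.0 kcal/mol. At the geometry's own level, going from electronic energy to electronic energy with zero-point energy at B3LYP-D3(BJ)/def2-SVP in the gas phase lowers the barrier, counted from the reactant at its lowest located minimum, by 3.5 kcal/mol.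

Enthalpy comes next, with a barrier in enthalpy above the reactant at its lowest located minimum at ωB97M-V/def2-TZVP//B3LYP-D3(BJ)/def2-SVP in the gas phase that comes to 42.6 kcal/mol. Going from electronic energy to enthalpy at B3LYP-D3(BJ)/def2-SVP in the gas phase lowers the barrier, counted from the reactant at its lowest located minimum, by 2.9 kcal/mol.

Then I write down a barrier in free energy (harmonic, 1 atm) above the reactant at its lowest located minimum at ωB97M-V/def2-TZVP//B3LYP-D3(BJ)/def2-SVP in the gas phase that comes to 41.3 kcal/mol. Going from electronic energy to free energy (harmonic, 1 atm) at B3LYP-D3(BJ)/def2-SVP in the gas phase lowers the barrier, counted from the reactant at its lowest located minimum, by 4.2 kcal/mol.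

The low modes get their own treatment, and I note a barrier in free energy (low modes after Grimme, 1 atm) above the reactant at its lowest located minimum at ωB97M-V/def2-TZVP//B3LYP-D3(BJ)/def2-SVP in the gas phase that comes to 41.3 kcal/mol.

I switch the standard state too, and I note a barrier in free energy (low modes after Grimme, 1 M) above the reactant at its lowest located minimum at ωB97M-V/def2-TZVP//B3LYP-D3(BJ)/def2-SVP in the gas phase that comes to 41.3 kcal/mol.

Now I hold the geometries fixed and change the level. The barrier in electronic energy above the reactant at its lowest located minimum in the gas phase, always with the saddle point and the minima on both sides as optimised at B3LYP-D3(BJ)/def2-SVP, comes to 37.8 kcal/mol at B3LYP-D3(BJ)/def2-SVP, 37.2 kcal/mol at B3LYP/6-31G(d), 46.2 kcal/mol at PBE0-D3(BJ)/def2-SVP, 48.6 kcal/mol at ωB97X-D/def2-SVP and 45.5 kcal/mol at ωB97M-V/def2-TZVP.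

I take the shifts one at a time. Going from B3LYP-D3(BJ)/def2-SVP to B3LYP/6-31G(d)//B3LYP-D3(BJ)/def2-SVP, in electronic energy in the gas phase, moves the barrier, counted from the reactant at its lowest located minimum, by 0.6 kcal/mol, which counts as about the same. Next, going from B3LYP-D3(BJ)/def2-SVP to PBE0-D3(BJ)/def2-SVP//B3LYP-D3(BJ)/def2-SVP, in electronic energy in the gas phase, raises the barrier, counted from the reactant at its lowest located minimum, by 8.4 kcal/mol. Finally, going from B3LYP-D3(BJ)/def2-SVP to ωB97X-D/def2-SVP//B3LYP-D3(BJ)/def2-SVP, in electronic energy in the gas phase, raises the barrier, counted from the reactant at its lowest located minimum, by 10.8 kcal/mol.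

Where does the step lead?

The path shows a 16.7 kcal/mol reaction energy in electronic energy between the minima at the two ends of the path at B3LYP-D3(BJ)/def2-SVP in the gas phase.

The step has an 18.5 kcal/mol reaction energy in electronic energy between the minima at the two ends of the path at ωB97M-V/def2-TZVP//B3LYP-D3(BJ)/def2-SVP in the gas phase.

The products show a 20.8 kcal/mol reaction energy in electronic energy between the separate, relaxed molecules of the two sides at ωB97M-V/def2-TZVP//B3LYP-D3(BJ)/def2-SVP in the gas phase.

The blind forecast of 12.0 kcal/mol for the reaction energy in electronic energy between the separate, relaxed molecules of the two sides at ωB97M-V/def2-TZVP//B3LYP-D3(BJ)/def2-SVP in the gas phase was 8.8 kcal/mol too low.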